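`C[CH2:4][OH:8].C/[N:5]=[CH:3]/C1CCC1>>C[CH:4]=[O:8].C[NH:5][CH2:3]C1CCC1`

`C[CH2:4][OH:8].C/[N:5]=[CH:3]/c1cccnc1>>C[CH:4]=[O:8].C[NH:5][CH2:3]c1cccnc1`

The pair shown is made of two reactions of a single class: from left to right as drawn, an uncatalysed transfer of two hydrogens from an alcohol to an imine each time.

A cyclobutyl group in the cyclobutyl member stands where the 3-pyridyl member has a 3-pyridyl group, and this is the single change between the two reactions. The left-hand side of each reaction holds ethanol and an imine, whose C3-N5 double bond joins a carbon bearing the varied group to a nitrogen bearing a methyl group. The right-hand side of each holds acetaldehyde and a secondary amine. Two bonds stand on the right-hand side that are absent from the left-hand side: H4-C3, between the imine carbon and a hydrogen of ethanol, and H8-N5, between the imine nitrogen and the hydroxyl hydrogen of ethanol. Two bonds of ethanol are gone on the right-hand side: H4-C4 and O8-H8. As drawn, C3-N5 drops to a single bond and C4-O8 rises to a double bond. The varied group is bonded directly to C3 on both sides, on an atom whose bonds change and next to N5. On both sides it belongs to a different molecule from C4 and O8.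

The same structures, optimised at B3LYP-D3(BJ)/def2-SVP, are used for both kinds of energy, and the harmonic frequencies come from that level; the level B3LYP-D3(BJ)/def2-SVP and the gas phase are common to the four reaction energies; one definition serves both members: right-hand side less left-hand side, taken between the separate, relaxed molecules of the two sides; which member has the lower, that is the more negative, reaction energy is said only for differences above 1.0 kcal/mol; zero-point correction means adding, for each molecule, the energy that its harmonic vibrations keep at absolute zero. For the reaction energy in electronic energy the calculation returns -5.4 kcal/mol for the cyclobutyl member and -2.7 kcal/mol for the 3-pyridyl member; the cyclobutyl member's reaction energy is the lower of the two, by 2.7 kcal/mol. In the zero-point-corrected energy, -5.5 kcal/mol is computed as the reaction energy of the cyclobutyl member, -3.0 kcal/mol as that of the 3-pyridyl member, so that the cyclobutyl member lies 2.5 kcal/mol lower. The 3-pyridyl member's reaction energy less the cyclobutyl member's equals the energy of an exchange on paper, in which the 3-pyridyl member's reaction runs forwards and the cyclobutyl member's backwards. Between electronic energy and the zero-point-corrected energy the shifts in reaction energy are -0.1 kcal/mol for the cyclobutyl member, -0.3 kcal/mol for the 3-pyridyl member; the difference was +2.7 kcal/mol and becomes +2.5 kcal/mol: a change of 0.2 kcal/mol. For this class the count runs over 133 pairs, which draw on 123 reactions: a reaction energy shifts by 0.3 kcal/mol in the median, a difference by 0.2 kcal/mol (sizes only); eight in ten differences change by 0.3 kcal/mol at most; 91 pairs can be ranked in electronic energy, and in the zero-point-corrected energy the ranking is unchanged in 90, reversed in none and lost, as too close, in 1; this pair was itself counted. If the pair is a new one of this class, the difference in electronic energy serves as the estimate in the zero-point-corrected energy, to within 0.3 kcal/mol eight times out of ten; of the 91 ranked pairs the ranking survives in 90; single reaction energies are shifted more, but less than twice as much: 0.3 kcal/mol against 0.2 kcal/mol in the median; the 0.3 kcal/mol reflects how the differences scatter, not how accurate the harmonic treatment is. This pair's own difference changes by 0.2 kcal/mol between the two settings, within the rule's 0.3 kcal/mol; in electronic energy as in the zero-point-corrected energy, the lower reaction energy belongs to the cyclobutyl member.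

How often such an estimate holds was counted on some computed cases of the class; for further cases it may hold less often.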